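`[H]/N=[C:5]1\[N:7]=[C:6](C)C[CH:4]1C`

The bonds of this step change in a ring of four atoms at the saddle point, C4, C5, N7 and C6, and the step as drawn is `[H]/N=[C:5]1\[N:7]=[C:6](C)C[CH:4]1C>>C[C:6]1([N:7]=[C:5]=N)C[CH:4]1C`.

The steps classed with this one are steps that start from one molecule, taken from two public data sets and computed anew; they share one pattern of bonds with it: a carbon-carbon bond forms, a carbon-carbon bond breaks, a carbon-nitrogen single bond becomes a double bond and a carbon-nitrogen double bond becomes a single bond. Of a structure only the changing bonds, and which of them have an atom in common, decide on membership; 10 non-hydrogen atoms is the largest member's size.

The starting material is a five-membered ring of four carbons and one nitrogen. Going round it, C5 is bonded to N7, N7 has a double bond to C6, C6 is bonded to an unlabelled methylene carbon, that methylene carbon is bonded to C4, and C4 is bonded to C5. Outside the ring, C5 has a double bond to another nitrogen, which bears one hydrogen. C6 bears a methyl group, C4 bears a methyl group and one hydrogen, and N7 bears no substituent.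

C4 and C6 are both bonded to the methylene carbon, and the new bond C4-C6 forms between them. C4-C5 breaks, and the five-membered ring is lost. C5-N7 rises to a double bond, and C6-N7 drops to a single bond.

The product is a cyclopropane, with C4, C6 and the methylene carbon in its new three-membered ring. C6 now bears a methyl group and N7, while C4 bears a methyl group and one hydrogen. C5 is the centre of a carbodiimide, with double bonds to N7 and to the nitrogen that bears the hydrogen.

The two barriers told here count from the minimum at the reactant end of the path; in this class one molecule passes through the saddle point; all at B3LYP-D3(BJ)/def2-SVP, geometries and harmonic frequencies too, as an ideal gas at 298.15 K and 1 atm. Three terms lead from the electronic barrier to the free energy of activation: zero-point energy, thermal enthalpy, and minus the temperature times the entropy, each as a change. For this step the calculation gives 86.1 kcal/mol in electronic energy and 83.2 kcal/mol in free energy: its correction is -2.9 kcal/mol. Counted over 139 of the class's steps, the correction has a median of -2.2 kcal/mol; the middle four fifths reach from -4.0 kcal/mol to -0.6 kcal/mol; the step told here lies inside that range. Taking 2.2 kcal/mol off the electronic barrier of each of these steps gave the one in free energy to within 1.8 kcal/mol in at least four cases in five: the margin to keep. The rule's answer for this step is 83.9 kcal/mol, the calculated barrier 83.2 kcal/mol; they part by 0.7 kcal/mol: inside the margin.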